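In the nitrile ylide `C[C:4]#[N+:2][CH2-:3]`, a methyl group sits on C4, and C3 is a methylene end with a formal negative charge, next to N2 with its formal positive charge. In the alkene `CC(=O)[C:7](C)=[CH2:5]`, C5 is a methylene end, while C7 bears a methyl group and an acetyl group. The product as drawn is `CC(=O)[C@:7]1(C)[CH2:3][N:2]=[C:4](C)[CH2:5]1`. The step drawn here, read from left to right, is a 1,3-dipolar cycloaddition of a nitrile ylide to an alkene.

The product is a five-membered ring with one nitrogen atom. C4-C5 is a new bond, joining the ylide carbon that bears the methyl group to the methylene end of the alkene. The other new bond, C3-C7, joins the methylene end of the ylide to the alkene carbon that bears the methyl and acetyl groups. C5-C7 drops to a single bond. The triple bond of the ylide appears as a carbon-nitrogen double bond in the ring. No pair of bonded atoms comes apart, and the product carries neither of the formal charges of the ylide. C7 has four carbon neighbours in the product: C3, C5, the methyl carbon and the carbonyl carbon of the acetyl group.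

The energies are electronic, in the gas phase; a reaction energy is the difference between the separate, relaxed molecules of the two sides; only the level of the energy changes: the geometries are those of B3LYP-D3(BJ)/def2-SVP. This step's reaction energy reads -71.9 kcal/mol at M06-2X/def2-TZVP and -76.1 kcal/mol at ωB97M-V/def2-TZVP; that is a shift of -4.2 kcal/mol. In this class, with 262 steps counted, the same change of level shifts the reaction energy by -3.8 kcal/mol in the median, by -4.3 kcal/mol to -3.4 kcal/mol in eight of ten; this step, one of those counted, lies inside that span. For a further step in this class, its reaction energy at M06-2X/def2-TZVP less 3.8 kcal/mol stands for the one at ωB97M-V/def2-TZVP; the margin is 0.5 kcal/mol, that span's farthest reach from its median; it is the shift's spread that the margin measures: how near either level comes to the true value is another matter. For this step the rule yields -71.9 kcal/mol less 3.8 kcal/mol, that is -75.7 kcal/mol; the value computed at ωB97M-V/def2-TZVP is -76.1 kcal/mol; 0.4 kcal/mol apart, inside the margin.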